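`C[C:3]1=[N+:2]([O-:7])CCC1.C[C:6]#[C:5]c1ccco1`

The one position we vary today is the group on C5, and four groups are tried there: 2-furyl, oxazol-2-yl, cyanomethyl and 3-furyl. Let us write the 2-furyl case on the board in full, with the reacting atoms numbered: `C[C:3]1=[N+:2]([O-:7])CCC1.C[C:6]#[C:5]c1ccco1>>C[C@@:3]12CCC[N:2]1[O:7][C:6](C)=[C:5]2c1ccco1`.

Every member starts from the same partner, `C[C:3]1=[N+:2]([O-:7])CCC1`. This is a five-membered ring that holds N2 and C3, with a methyl group on C3 and the formally negative oxygen O7 on the formally positive N2. The other partner always has a triple bond between C5 and C6, with a methyl group on C6 and the varied group on C5. Two bonds form, C3-C5 and O7-C6, and none of the drawn bonds breaks. C3-N2 drops to a single bond, and C5-C6 is drawn triple on the left of the arrow and double on the right. The drawn product is two five-membered rings that share C3 and N2, and C3 now carries the methyl group, N2, C5 and a ring methylene.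

Now let us look at what differs between the members. The variation always stands on C5, one of the two carbons that take up a new bond, and C6 carries the same methyl group throughout. In `C[C:6]#[C:5]c1ccco1` the atom bonded to C5 is a ring carbon with the ring oxygen right beside it. In `C[C:6]#[C:5]c1ccoc1` the same five-membered ring is attached through a different carbon, one whose two ring neighbours are both carbons. In `C[C:6]#[C:5]c1ncco1` the attached ring carbon stands between the ring oxygen and a ring nitrogen. In `C[C:6]#[C:5]CC#N` there is no ring on C5 at all: a methylene carbon is bonded to C5, and the cyano group hangs on that methylene.

We can sort these as drawn. Three members have a five-membered ring bonded directly to C5, and one has a chain. Among the three rings, the two furyl groups differ in the place of attachment, and the oxazol-2-yl group has a ring nitrogen as well. What all four share is the ring at the transition state: the reacting atoms form a ring of five atoms, with C3 and O7 taking up the new bonds each time.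

So the open questions are these. How high is the barrier for each member? Does the place of the ring oxygen in the two furyl groups show up in it? And which other quantity changes from member to member along with the barrier?

Before we write any energy, we agree on a convention: unless the sentence names something else, read every energy as electronic energy at ωB97M-V/def2-TZVP on geometries from B3LYP-D3(BJ)/def2-SVP in the gas phase and every barrier as measured from the complex of the two partners. Take the two rings in which the attached carbon has the ring oxygen beside it: the barrier in electronic energy above the complex of the two partners at ωB97M-V/def2-TZVP//B3LYP-D3(BJ)/def2-SVP in the gas phase for the oxazol-2-yl member, 17.9 kcal/mol, is lower than that for the 2-furyl member, 21.0 kcal/mol. The remaining pair stands beside them on the board: the barrier in electronic energy above the complex of the two partners at ωB97M-V/def2-TZVP//B3LYP-D3(BJ)/def2-SVP in the gas phase for the cyanomethyl member, 21.7 kcal/mol, and that for the 3-furyl member, 22.1 kcal/mol, are about the same. Across the series we write a range of 4.2 kcal/mol between the lowest and the highest value of the barrier in electronic energy above the complex of the two partners at ωB97M-V/def2-TZVP//B3LYP-D3(BJ)/def2-SVP in the gas phase in the series. Beside it stands a range of 3.8 kcal/mol between the lowest and the highest value of the barrier in electronic energy above the complex of the two partners at B3LYP-D3(BJ)/def2-SVP in the gas phase in the series.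

We take the other quantities one at a time, and the reaction energies come next. In rising order of the reaction energy in electronic energy between the minima at the two ends of the path at ωB97M-V/def2-TZVP//B3LYP-D3(BJ)/def2-SVP in the gas phase: the oxazol-2-yl member, -44.4 kcal/mol; the cyanomethyl member, -40.8 kcal/mol, and the 2-furyl member, -40.1 kcal/mol, about the same; the 3-furyl member, -38.7 kcal/mol. Does the reaction energy go along with the barrier here? Among the four members, in every pair that differs in both, the lower barrier in electronic energy above the complex of the two partners at ωB97M-V/def2-TZVP//B3LYP-D3(BJ)/def2-SVP in the gas phase goes with the lower reaction energy between the minima at the two ends of the path.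

We turn now to the saddle point itself. For what comes next we agree on a second convention: bond orders are Wiberg bond orders in the IAO basis and charges are IAO charges, at B3LYP-D3(BJ)/def2-SVP. Where on the path does the saddle point stand? The transition state is early in all four members.

How long are the two forming bonds there? Start with the oxygen side of the new ring. In rising order of the length of O7-C6 at the transition state: the 3-furyl member, 1.99 Å, and the 2-furyl member, 2.00 Å, and the oxazol-2-yl member, 2.01 Å, about the same; the cyanomethyl member, 2.05 Å. On the carbon side, the two rings with the ring oxygen beside the attached carbon show C3-C5 at 2.29 Å at the transition state of the oxazol-2-yl member and C3-C5 at 2.30 Å at the transition state of the 2-furyl member. Turning to the other pair, we read C3-C5 at 2.24 Å at the transition state of the cyanomethyl member and C3-C5 at 2.26 Å at the transition state of the 3-furyl member.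

Distances are one measure, and the share of each bond's change is another. Which of the two new bonds has come further? We put that question to the oxazol-2-yl member. There, C3-C5 has made 29% of its change in bond order at the transition state of the oxazol-2-yl member, and O7-C6 has made 32% of its change in bond order. At the transition state of the oxazol-2-yl member, O7-C6 and C3-C5 are about equally far along. The 3-furyl member gets the same question. C3-C5 has made 30% of its change in bond order at the transition state of the 3-furyl member, and O7-C6 has made 35% of its change in bond order. O7-C6 and C3-C5 are about equally far along at the transition state of the 3-furyl member.

Now the charges. C6 takes the new bond to O7. In rising order of the charge on C6 at the transition state: the cyanomethyl member, 0.04 e, and the 2-furyl member, 0.05 e, and the 3-furyl member, 0.05 e, about the same; the oxazol-2-yl member, 0.08 e. C5 carries the varied group and takes the new bond to C3. The two rings we began with show C5 with a charge of -0.20 e at the transition state of the oxazol-2-yl member and C5 with a charge of -0.18 e at the transition state of the 2-furyl member. The other pair has C5 with a charge of -0.16 e at the transition state of the cyanomethyl member and C5 with a charge of -0.15 e at the transition state of the 3-furyl member. Does the charge on C5 at the transition state go along with the barrier?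

Among the four members, in every pair that differs in both, the lower barrier in electronic energy above the complex of the two partners at ωB97M-V/def2-TZVP//B3LYP-D3(BJ)/def2-SVP in the gas phase goes with the more negative charge on C5 at the transition state; in one further pair the barrier differs though that charge does not.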